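In `C=[CH:5][O:1]/[C:2](N)=[CH:3]/C>>C=[CH:5][CH:3](C)[C:2](N)=[O:1]`, you have to make C5-C3 and break C5-O1. What changes in this step is this: a carbon-carbon bond forms, a carbon-oxygen bond breaks, a carbon-oxygen single bond becomes a double bond and a carbon-carbon double bond becomes a single bond; the class of this step holds steps that start from one molecule, taken from a public data set and computed anew, that share one pattern of such changes with it. In the steps of one class the same bonds change and the same ones share an atom; the members have at most 10 non-hydrogen atoms.

What are you looking at on the left? One open-chain molecule, `C=[CH:5][O:1]/[C:2](N)=[CH:3]/C`, with O1 as the link between two carbon fragments. On one side of O1 stands C5, which carries one hydrogen and a double bond to a terminal methylene carbon: a vinyl group on oxygen. On the other side stands C2, which is double-bonded to C3. What else does C2 carry? An amino group, which puts nitrogen and oxygen on the same carbon. C3 carries one hydrogen and a methyl group. Where does the vinyl group go? From O1 to C3, the other end of that double bond. O1 and C3 are both attached to C2, and C5 is the atom that passes between them. At the saddle point the reacting atoms C5, O1, C2 and C3 form a ring of four atoms. And what is new in `C=[CH:5][CH:3](C)[C:2](N)=[O:1]`? C5-C3 is the new bond, C2-O1 rises to a double bond and C2-C3 drops to a single bond. C2 is now the carbon of a primary amide, and C3 bears a hydrogen, the methyl group, the vinyl group and the amide carbon.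

Electronic energies in the gas phase, barriers from the minimum at the reactant end of the path; both levels on geometries from B3LYP-D3(BJ)/def2-SVP. -3.3 kcal/mol: by so much this step's barrier moves from M06-2X/def2-TZVP, 56.6 kcal/mol, to ωB97M-V/def2-TZVP, 53.3 kcal/mol. That move has a median of -3.0 kcal/mol in its class (82 steps computed alike) and runs from -3.8 kcal/mol to -1.1 kcal/mol in eight of ten: this step lies inside that span. The barrier at ωB97M-V/def2-TZVP of a next step computed alike is estimated by its barrier at M06-2X/def2-TZVP with the class's median added, give or take 1.9 kcal/mol: the sum lay that near in eight of ten or more of the steps counted. Left as it stands, this step's 56.6 kcal/mol at M06-2X/def2-TZVP lies 3.3 kcal/mol from its barrier at ωB97M-V/def2-TZVP; once the median is added the distance is 0.3 kcal/mol (the sum: 53.6 kcal/mol): within the allowance. This step belongs to the 82 steps counted.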